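The ring of atoms in which the bonds change is read off the reaction as drawn: `[N-:9]=[N+:4]=[O:2].CNC(=O)[CH:8]=[CH2:3]>>CNC(=O)[C@@H:8]1[N:9]=[N:4][O:2][CH2:3]1`. As drawn, from left to right, this step is a 1,3-dipolar cycloaddition of nitrous oxide to an alkene. Two molecules stand on the left side. Nitrous oxide is a chain of three atoms, N9, N4 and O2, with a formal negative charge on N9 and a formal positive charge on N4. The alkene is a secondary amide whose nitrogen carries a methyl group. Its double bond joins C8, which bears the carbonyl carbon of the amide and one hydrogen, to C3, a methylene end. One molecule stands on the right side, with a ring of five atoms containing O2, C3, C8, N9 and N4. Two bonds are new there: O2-C3 joins the oxygen end of the chain to the methylene end, and N9-C8 joins the nitrogen end to the amide-bearing carbon. No bond breaks as drawn. O2-N4 drops to a single bond, and C3-C8 drops to a single bond. The product has no formal charges. C8 is a stereocentre in the product, drawn as one enantiomer. Both reaction energies are taken between the separate, relaxed molecules of the two sides, the reactant side's energy being taken off the product side's; throughout this class two molecules become one; geometries, harmonic frequencies and energies are all computed at B3LYP-D3(BJ)/def2-SVP in the gas phase; free energies are for ideal gases at 298.15 K, each species at 1 atm. This step's reaction energy: -8.3 kcal/mol in electronic energy, 6.1 kcal/mol in free energy; the correction is +14.4 kcal/mol. +12.1 kcal/mol is the entropy term by itself: two freely moving molecules have become one, which trades translation and rotation for vibration; beside the entropy term stands +2.3 kcal/mol of zero-point energy and thermal enthalpy. Over 22,021 computed steps of every class in which two molecules become one (up to 28 non-hydrogen atoms), +18.1 kcal/mol is the median correction, and from +16.1 kcal/mol to +19.7 kcal/mol lie four in five; where no class is known, add 18.1 kcal/mol to the electronic reaction energy and keep a margin of 2.0 kcal/mol. The margin is too narrow for some kinds of joining, though, whose correction is only about 15 kcal/mol. Counting this class alone, 152 steps give a median correction of +14.3 kcal/mol, four in five between +13.6 kcal/mol and +15.3 kcal/mol; this step's own correction lies inside that range. The finer rule puts the reaction energy in free energy of a further step of the class at its electronic reaction energy plus 14.3 kcal/mol, margin 1.0 kcal/mol, that range's farthest reach from its median; a margin here is on the correction alone, not on the reaction energy's own accuracy. On this step, by the count of molecules alone, -8.3 kcal/mol plus 18.1 kcal/mol gives 9.8 kcal/mol, 3.7 kcal/mol from the computed 6.1 kcal/mol: outside the count's margin of 2.0 kcal/mol. The class's rule on this step: -8.3 kcal/mol plus 14.3 kcal/mol gives 6.0 kcal/mol, 0.1 kcal/mol from the computed 6.1 kcal/mol, inside the class's margin of 1.0 kcal/mol; on this step the class's rule is the closer of the two.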